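`FC(F)(F)[C:1]([CH:4]=[CH2:2])=[CH2:6].CC(=O)OC[CH:3]=[O:9]`

I start with the ring of reacting atoms at the saddle point: six atoms, C1, C4, C2, C3, O9 and C6. The step is `FC(F)(F)[C:1]([CH:4]=[CH2:2])=[CH2:6].CC(=O)OC[CH:3]=[O:9]>>CC(=O)OC[C@H:3]1[CH2:2][CH:4]=[C:1](C(F)(F)F)[CH2:6][O:9]1`. I go through the structures atom by atom. C1 carries the trifluoromethyl group and is doubly bonded to C6. C4 is joined to C1 and is doubly bonded to C2. C3 is the aldehyde carbon: it carries the acetoxymethyl group and is doubly bonded to O9. Two bonds form: C2-C3 and C6-O9. C3-O9 drops to a single bond. C2-C4 drops to a single bond, and C1-C6 drops to a single bond too. C4-C1 rises to a double bond. As drawn, from left to right, this step is a hetero-Diels-Alder reaction of a diene with a heterodienophile. The transition state is endo, with the acetoxymethyl group as the reference group.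

Now I fix the geometry. The saddle point and the minima on both sides were optimised at B3LYP-D3(BJ)/def2-SVP. Every other level is a single point on those geometries. Three questions stay open for me. How high is this saddle point? How far does that number shift from one level to another? What does the reaction energy come to at each of these levels?

Here the level is B3LYP-D3(BJ)/def2-SVP in the gas phase, energies are told in electronic energy and a barrier is measured from the separated molecules, save where something else is named.

I take the shifts before the barriers. I keep the basis set for the opening single point. From B3LYP-D3(BJ)/def2-SVP to B3LYP/def2-SVP//B3LYP-D3(BJ)/def2-SVP the barrier, counted from the separated molecules, rises by 8.2 kcal/mol; both barriers are in electronic energy in the gas phase. Now I change the functional and the basis set at once. From B3LYP-D3(BJ)/def2-SVP to M06-2X/6-311+G(d,p)//B3LYP-D3(BJ)/def2-SVP the barrier, counted from the separated molecules, rises by 5.2 kcal/mol; both barriers are in electronic energy in the gas phase. I stay with that functional and take the other basis set. From B3LYP-D3(BJ)/def2-SVP to M06-2X/def2-TZVP//B3LYP-D3(BJ)/def2-SVP the barrier, counted from the separated molecules, rises by 6.5 kcal/mol; both barriers are in electronic energy in the gas phase. Last comes the remaining functional, back on the earlier basis set. From B3LYP-D3(BJ)/def2-SVP to ωB97X-D/6-311+G(d,p)//B3LYP-D3(BJ)/def2-SVP the barrier, counted from the separated molecules, rises by 5.8 kcal/mol; both barriers are in electronic energy in the gas phase.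

That settles the shifts. Now I want the barriers themselves, in the same order, and I begin with the geometry's own level. The calculation finds a barrier that comes to 15.6 kcal/mol above the separated molecules, in electronic energy at B3LYP-D3(BJ)/def2-SVP in the gas phase. Beside it I write a barrier that comes to 23.8 kcal/mol above the separated molecules, in electronic energy at B3LYP/def2-SVP//B3LYP-D3(BJ)/def2-SVP in the gas phase. Then comes a barrier that comes to 20.8 kcal/mol above the separated molecules, in electronic energy at M06-2X/6-311+G(d,p)//B3LYP-D3(BJ)/def2-SVP in the gas phase. The next single point brings a barrier that comes to 22.1 kcal/mol above the separated molecules, in electronic energy at M06-2X/def2-TZVP//B3LYP-D3(BJ)/def2-SVP in the gas phase. I close the list with a barrier that comes to 21.4 kcal/mol above the separated molecules, in electronic energy at ωB97X-D/6-311+G(d,p)//B3LYP-D3(BJ)/def2-SVP in the gas phase.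

Now I move to the far end of the path. I compare the product with the two starting molecules, and I keep the same order of levels. My starting entry is a -31.6 kcal/mol reaction energy between the separate, relaxed molecules of the two sides, in electronic energy at B3LYP-D3(BJ)/def2-SVP in the gas phase. Next I note a -24.8 kcal/mol reaction energy between the separate, relaxed molecules of the two sides, in electronic energy at B3LYP/def2-SVP//B3LYP-D3(BJ)/def2-SVP in the gas phase. Computed after that is a -31.1 kcal/mol reaction energy between the separate, relaxed molecules of the two sides, in electronic energy at M06-2X/6-311+G(d,p)//B3LYP-D3(BJ)/def2-SVP in the gas phase. The following single point brings a -30.2 kcal/mol reaction energy between the separate, relaxed molecules of the two sides, in electronic energy at M06-2X/def2-TZVP//B3LYP-D3(BJ)/def2-SVP in the gas phase. My final entry is a -30.8 kcal/mol reaction energy between the separate, relaxed molecules of the two sides, in electronic energy at ωB97X-D/6-311+G(d,p)//B3LYP-D3(BJ)/def2-SVP in the gas phase.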